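What could a forecaster know before any calculation? It saw the drawn structures and the bonds that change, and it saw no computed number. Let the step stand as drawn: `C(C1OCC(C)(CO1)C)C[NH:4][CH:9]CCC(N)=O.C([CH:6]=[CH2:2])(OC)=O>>[CH2:2]([C@@H:9]([NH:4]CCC1OCC(C)(CO1)C)CCC(N)=O)[CH:6]C(=O)OC`. Which atoms take part? In the substrate C9 carries the unpaired electron, one hydrogen, N4 and a chain ending in the amide group. The chain on the amine nitrogen ends in a six-membered ring with two oxygen atoms. The methyl acrylate has its double bond between C2 and C6, with the ester group on C6. C9-C2 forms, and in the product the unpaired electron is drawn on C6. The drawing shows an addition of a carbon radical to an alkene with an acceptor group.

What could be reasoned from that alone? The forecaster reasoned that the lone pair on N4 would make the radical at C9 strongly nucleophilic. It reasoned that the electron-poor acrylate should lower the barrier through partial electron transfer. The forecaster assumed that the partners would associate before reacting, and that this contact should raise a barrier counted from there. The forecaster judged that some of the contact should persist at the saddle point, so the penalty should be only partial. The forecaster concluded with one figure for the barrier. The forecaster reasoned that a downhill, polar-assisted step should have an early transition state, so the forming C9-C2 bond should be long there. The forecaster concluded with one length for that bond too.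

Any answer needs energies on a stated footing. Counting starts at the two partners' complex, in gas-phase electronic energy. Energies and coordinates come from OrbMol v2, a neural network potential.

What is the barrier, then? The calculation finds a barrier of 3.5 kcal/mol. The blind guess of 7.0 kcal/mol for the barrier proved 3.5 kcal/mol too high. The start is one located arrangement of the partners, in one conformer, which need not be the lowest.

What of the energy balance between reactants and product? The step has a reaction energy that comes to -16.7 kcal/mol between the path's two minima.

Next comes the geometry, and each bond has to be asked about separately. What happens to the alkene bond? The optimised structures give C2-C6 of length 1.32 Å at the reactant end, C2-C6 measuring 1.37 Å at the transition state and C2-C6 measuring 1.48 Å at the product end of the path. And the bond between the radical carbon and its nitrogen? The same three structures have N4-C9 measuring 1.38 Å at the path's reactant end, N4-C9 measuring 1.35 Å at the saddle and N4-C9 measuring 1.45 Å at the product end of the path.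

Then the new bond, the one the forecast named. The product has C9-C2 at 1.56 Å in the path's last minimum, and the saddle point has C9-C2 at 2.29 Å in the transition structure. The forecast of 2.30 Å for C9-C2 lay 0.01 Å too long. The potential approximates ωB97M-V in def2-TZVPD.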